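In `O=C1CC/[N+:1](=[CH:5]\c2ccccc2)[N-:7]1.[CH2:3]=[O:2]>>O=C1CC[N:1]2[C@H:5](c3ccccc3)[O:2][CH2:3][N:7]12` the bonds to be made are C5-O2 and N7-C3. C5-N1 drops to a single bond, and O2-C3 drops to a single bond. C5 starts as the doubly bonded carbon on the positive N1, and N7 carries the negative charge. O2 and C3 are the two ends of the carbonyl group of `[CH2:3]=[O:2]`. N1 and N7 are joined, so a ring closes through N1, C5, O2, C3 and N7.

What is varied? In this reaction C5 carries a phenyl group, as drawn in `O=C1CC/[N+:1](=[CH:5]\c2ccccc2)[N-:7]1`. The second member has a cyclobutyl group in that position, as drawn in `O=C1CC/[N+:1](=[CH:5]\C2CCC2)[N-:7]1`, and its partner is the same `C=O`. The phenyl group is a six-membered ring with alternating double bonds, and the cyclobutyl group is a saturated four-membered ring. The varied group sits directly on C5, an atom that gains a bond in this step.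

That leaves three questions. How high is the barrier with each group? What do the two new bonds do at the transition state with each group? Where does each member end?

The barrier comes next. Unless something else is named, an energy here is an electronic energy at ωB97M-V/def2-TZVP on geometries from B3LYP-D3(BJ)/def2-SVP in the gas phase and a barrier is counted from the separated molecules. For this pair, going from the cyclobutyl member to the phenyl member raises the barrier in electronic energy above the separated molecules at ωB97M-V/def2-TZVP//B3LYP-D3(BJ)/def2-SVP in the gas phase by 1.5 kcal/mol, from -3.7 kcal/mol to -2.2 kcal/mol.

Now the transition states. The group stands on C5. The bond to ask about is C5-O2, and then N7-C3, the bond that closes the ring at the other end of `[CH2:3]=[O:2]`. Bond orders are Wiberg bond orders in the IAO basis, at B3LYP-D3(BJ)/def2-SVP. How far has each of the two come with a phenyl group and with a cyclobutyl group, and how evenly do they change? The two members are about the same in the mean share of their change in bond order that the two forming bonds have made, the share of its change in bond order that C5-O2 has made, the share of its change in bond order that N7-C3 has made and the synchronicity, all at the transition state.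

What about the end of the path? The phenyl member ends in `O=C1CCN2[C@H](c3ccccc3)OCN12`, and the cyclobutyl member ends in `O=C1CCN2[C@H](C3CCC3)OCN12`. The reaction energy in electronic energy between the separate, relaxed molecules of the two sides at ωB97M-V/def2-TZVP//B3LYP-D3(BJ)/def2-SVP in the gas phase for the cyclobutyl member, -34.8 kcal/mol, is higher than that for the phenyl member, -36.0 kcal/mol.

One question remains: how far does the difference between the two members hang on the method behind the energies? In the calculation, the barrier in electronic energy above the separated molecules at B3LYP-D3(BJ)/def2-SVP in the gas phase for the cyclobutyl member, -5.5 kcal/mol, is lower than that for the phenyl member, -1.0 kcal/mol.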